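`FC(F)[C:7]#[N+:10][CH-:4]/[CH:2]=[CH:5]\[CH3:8]`

Bonds to make and break, H8-C7 and H8-C8: where do they stand in `FC(F)[C:7]#[N+:10][CH-:4]/[CH:2]=[CH:5]\[CH3:8]>>FC(F)/[CH:7]=[N:10]/[CH:4]=[CH:2]\[CH:5]=[CH2:8]`? As drawn, from left to right, this step is a [1,6] shift of hydrogen from a methyl group, cis to the dipole on the far carbon of the vinyl group, to the nitrile carbon of a C-vinyl nitrile ylide, giving a 2-azatriene. What do you see on the left? C7 carries a difluoromethyl group and is joined by a triple bond to N10, which bears the positive charge. C4 bears the negative charge and one hydrogen, and it links N10 to the vinyl group, C2 and C5. C8 is the methyl carbon on C5, and it holds H8. Now take H8: it passes from C8 to C7, as H8-C8 breaks and H8-C7 forms. What answers that along the chain? C8-C5 rises to a double bond, C2-C4 rises to a double bond, and C5-C2 drops to a single bond. On the right, you find no formal charges; C7 holds the former H8 and the difluoromethyl group, a double bond joins it to N10, and C8 is a terminal methylene. The geometries are those optimised in the gas phase, and a solvent model enters by single-point energies on them; one level serves throughout, B3LYP-D3(BJ)/def2-SVP, and the energies are electronic; a barrier is counted from the reactant at its lowest located minimum. For this step a barrier of 12.4 kcal/mol in the gas phase stands beside one of 13.3 kcal/mol in a conductor-like polarizable continuum model of toluene: the change of medium shifts the barrier by +0.9 kcal/mol. Taking the 166 counted steps of the class together, the median shift of the barrier is +0.6 kcal/mol; eight of ten lie between +0.4 kcal/mol and +0.8 kcal/mol; this step is one of the counted; it lies above that span. Turning to a further step of this class, the estimate of the barrier in the conductor-like model of toluene is the value in the gas phase plus 0.6 kcal/mol; the margin on that is 0.2 kcal/mol, the farthest that the span runs from its median; what the margin covers is the shift's spread among the counted steps, not a model's error. With this step's own numbers the rule reads 12.4 kcal/mol plus 0.6 kcal/mol, or 13.0 kcal/mol, beside 13.3 kcal/mol computed in the conductor-like model of toluene, so that 0.3 kcal/mol lies between the two, outside the margin; without the 0.6 kcal/mol of the rule the gap is 0.9 kcal/mol.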